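I start with the drawing: `CC[C:4](C)=[N+:8]=[N-:5].CCOC[C:3]#[CH:6]>>CCOC[C:3]1=[CH:6][N:5]=[N:8][C@@:4]1(C)CC`. C4 is the diazo carbon, and it bears a methyl and an ethyl group. N8 is the middle nitrogen and N5 the terminal one. On the other partner, C6 is the alkyne end that carries hydrogen, and C3 carries the ethoxymethyl group.

The step drawn here, read from left to right, is a 1,3-dipolar cycloaddition of a diazo compound to an alkyne.

Two bonds form: C4-C3 and N5-C6. The product has a five-membered ring made of C3, C6, N5, N8 and C4. C4-N8 drops to a single bond. C3-C6 is drawn triple on the left and double on the right. At the saddle point the reacting atoms form a ring of five atoms. I take the geometries from B3LYP-D3(BJ)/def2-SVP: the saddle point and the minima on both sides were optimised there, and every other level is a single point on those geometries.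

How high is the barrier there? What does each other level give for this same saddle point? How far does each lie from the first number?

I need an energy now. Unless the sentence names something else, read every energy as electronic energy at B3LYP-D3(BJ)/def2-SVP in the gas phase and every barrier as measured from the separated molecules.

I note a barrier of 8.7 kcal/mol at B3LYP-D3(BJ)/def2-SVP in the gas phase, in electronic energy, above the separated molecules. I hold on to that number and go on, one name after another. The first entry is a barrier of 16.7 kcal/mol at B3LYP/6-31G(d)//B3LYP-D3(BJ)/def2-SVP in the gas phase, in electronic energy, above the separated molecules. Its neighbour by name is a barrier of 11.3 kcal/mol at B3LYP-D3(BJ)/def2-TZVP//B3LYP-D3(BJ)/def2-SVP in the gas phase, in electronic energy, above the separated molecules. For the next name I write down a barrier of 10.3 kcal/mol at PBE0-D3(BJ)/def2-TZVP//B3LYP-D3(BJ)/def2-SVP in the gas phase, in electronic energy, above the separated molecules. Then comes a barrier of 10.5 kcal/mol at M06-2X/6-31G(d)//B3LYP-D3(BJ)/def2-SVP in the gas phase, in electronic energy, above the separated molecules. The list closes with a barrier of 11.7 kcal/mol at ωB97X-D/6-311+G(d,p)//B3LYP-D3(BJ)/def2-SVP in the gas phase, in electronic energy, above the separated molecules.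

Now the reaction energies, in the same order. I begin with a -58.7 kcal/mol reaction energy at B3LYP-D3(BJ)/def2-SVP in the gas phase, in electronic energy, between the separate, relaxed molecules of the two sides. Next I write a -52.9 kcal/mol reaction energy at B3LYP/6-31G(d)//B3LYP-D3(BJ)/def2-SVP in the gas phase, in electronic energy, between the separate, relaxed molecules of the two sides. The calculation then has a -53.1 kcal/mol reaction energy at B3LYP-D3(BJ)/def2-TZVP//B3LYP-D3(BJ)/def2-SVP in the gas phase, in electronic energy, between the separate, relaxed molecules of the two sides. Beside it I put a -63.2 kcal/mol reaction energy at PBE0-D3(BJ)/def2-TZVP//B3LYP-D3(BJ)/def2-SVP in the gas phase, in electronic energy, between the separate, relaxed molecules of the two sides. Then comes a -64.5 kcal/mol reaction energy at M06-2X/6-31G(d)//B3LYP-D3(BJ)/def2-SVP in the gas phase, in electronic energy, between the separate, relaxed molecules of the two sides. I close this list with a -62.6 kcal/mol reaction energy at ωB97X-D/6-311+G(d,p)//B3LYP-D3(BJ)/def2-SVP in the gas phase, in electronic energy, between the separate, relaxed molecules of the two sides.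

Back to the barrier. I set each value against the number I held on to. Taking the same order, going from B3LYP-D3(BJ)/def2-SVP to B3LYP/6-31G(d)//B3LYP-D3(BJ)/def2-SVP, in electronic energy in the gas phase, raises the barrier, counted from the separated molecules, by 8.0 kcal/mol. Next, going from B3LYP-D3(BJ)/def2-SVP to B3LYP-D3(BJ)/def2-TZVP//B3LYP-D3(BJ)/def2-SVP, in electronic energy in the gas phase, raises the barrier, counted from the separated molecules, by 2.6 kcal/mol. Then going from B3LYP-D3(BJ)/def2-SVP to PBE0-D3(BJ)/def2-TZVP//B3LYP-D3(BJ)/def2-SVP, in electronic energy in the gas phase, raises the barrier, counted from the separated molecules, by 1.6 kcal/mol. Next in line, going from B3LYP-D3(BJ)/def2-SVP to M06-2X/6-31G(d)//B3LYP-D3(BJ)/def2-SVP, in electronic energy in the gas phase, raises the barrier, counted from the separated molecules, by 1.8 kcal/mol. Finally, going from B3LYP-D3(BJ)/def2-SVP to ωB97X-D/6-311+G(d,p)//B3LYP-D3(BJ)/def2-SVP, in electronic energy in the gas phase, raises the barrier, counted from the separated molecules, by 3.0 kcal/mol.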